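`C[N+:5](=[CH2:3])[CH2-:8].c1csc([C:6]#[CH:7])c1`

A methyl group sits on the positively charged nitrogen N5 in `C[N+:5](=[CH2:3])[CH2-:8].c1csc([C:6]#[CH:7])c1>>C[N:5]1[CH2:3][CH:7]=[C:6](c2cccs2)[CH2:8]1`, and the two carbons bonded to this nitrogen carry only hydrogens. C3 is a methylene end joined to N5 by a double bond; C8 is a methylene end joined to N5 by a single bond, and it bears the formal negative charge. The molecule is neutral overall, a chain of three heavy atoms, C3, N5 and C8, with opposite formal charges on neighbouring atoms. The other molecule is a thiophene with a triple bond between C6 and C7 on its ring carbon next to sulfur: C6 bears the thiophene ring, and C7 bears one hydrogen. In the reaction, the new bond C3-C7 forms at the hydrogen-bearing carbon of the triple bond, and the new bond C8-C6 forms at the carbon bearing the thiophene ring. C3-N5 drops to a single bond, and C7-C6 drops to a double bond. The product carries a new ring of five atoms and no formal charge.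
Of this reaction's class 39 reactions are computed by us and summarised on a card (the numbers of one class's reactions, counted together); each is, as drawn, a 1,3-dipolar cycloaddition of an azomethine ylide to an alkyne; all of them pair an azomethine ylide with a terminal alkyne; where a reaction has more than one path, the card counts the one that bonds the substituted carbon of the alkyne to an unsubstituted carbon end of the dipole; their size: 7 to 11 non-hydrogen atoms in all. Measured from the separated molecules, every barrier here is an electronic energy at ωB97M-V/def2-TZVP//B3LYP-D3(BJ)/def2-SVP in the gas phase. With -0.1 kcal/mol as their median, eight of ten of the card's barriers fall between -2.4 kcal/mol and 1.9 kcal/mol. On its own members, one left out at a time, the card's estimate errs by 1.7 kcal/mol on the mean and stays within two kcal/mol for 69% of them. Without this reaction in the count the card's median, its estimate, is -0.1 kcal/mol. This reaction's barrier from the calculation itself is -0.2 kcal/mol. The minus sign means that the saddle point lies below the separated molecules, which first bind to a complex. This reaction's barrier falls inside the span of eight of ten of the card's barriers. The estimate is 0.1 kcal/mol too high; this miss is smaller than the card's mean error, 1.7 kcal/mol. Of the two forming bonds the card counts, in each reaction, the shorter and the longer; at the saddle point, the card has the shorter forming bond (C3-C7 here) between 2.39 Å and 2.53 Å in eight of ten reactions and estimates 2.51 Å; calculated: 2.45 Å; the card has the longer forming bond (C8-C6 here) between 2.51 Å and 2.66 Å in eight of ten reactions and estimates 2.55 Å; calculated: 2.66 Å.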